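`Cc1ccc(/[CH:3]=[CH:6]/[CH2:5][O:8][C:2](C)=[CH2:9])cc1`

Groups before anything else. C3 carries a para-methylphenyl group and is doubly bonded to C6. C6 is joined to the methylene carbon C5, and C5 holds the ether oxygen O8. O8 is also bonded to C2, which carries a methyl group and a double bond to the terminal methylene carbon C9. So the chain runs C3, C6, C5, O8, C2, C9, and its two ends are C3 and C9. I write the step down: `Cc1ccc(/[CH:3]=[CH:6]/[CH2:5][O:8][C:2](C)=[CH2:9])cc1>>Cc1ccc([C@H:3]([CH2:9][C:2](C)=[O:8])[CH:6]=[CH2:5])cc1`.

Now I read the changes. C9-C3 forms. O8-C5 breaks. C2-O8 rises to a double bond, and C5-C6 rises to a double bond too. C9-C2 drops to a single bond, and so does C6-C3. The para-methylphenyl group stays on C3, and the methyl group stays on C2.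

As drawn, from left to right, this step is a Claisen-type [3,3]-sigmatropic rearrangement of an allyl vinyl or allyl aryl ether, sulfide or amine.

I need the level of the geometry. The saddle point and the minima on both sides were optimised at B3LYP-D3(BJ)/def2-SVP. At the saddle point the reacting atoms form a ring of six atoms, a chair. Every other level here is a single point on those geometries. That leaves three questions. How high is the barrier at each level? What is the reaction energy at each? Which way and by how much does each single point differ from the geometry's own level?

I settle the convention now: unless something else is named, an energy here is an electronic energy at B3LYP-D3(BJ)/def2-SVP in the gas phase and a barrier is counted from the reactant at its lowest located minimum. I begin with the geometry's own level, which has a barrier that comes to 27.1 kcal/mol above the reactant at its lowest located minimum, in electronic energy at B3LYP-D3(BJ)/def2-SVP in the gas phase. Next comes the first single point, with a barrier that comes to 33.6 kcal/mol above the reactant at its lowest located minimum, in electronic energy at M06-2X/6-31G(d)//B3LYP-D3(BJ)/def2-SVP in the gas phase. I commit to that number and move on. The second single point brings a barrier that comes to 32.4 kcal/mol above the reactant at its lowest located minimum, in electronic energy at ωB97M-V/def2-TZVP//B3LYP-D3(BJ)/def2-SVP in the gas phase.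

Now the other end of the path, the product. I keep the same order of levels. The geometry's own level returns a reaction energy that comes to -14.5 kcal/mol between the reactant and the product, each at its lowest located minimum, in electronic energy at B3LYP-D3(BJ)/def2-SVP in the gas phase. The first single point has a reaction energy that comes to -15.1 kcal/mol between the reactant and the product, each at its lowest located minimum, in electronic energy at M06-2X/6-31G(d)//B3LYP-D3(BJ)/def2-SVP in the gas phase. The second single point has a reaction energy that comes to -17.4 kcal/mol between the reactant and the product, each at its lowest located minimum, in electronic energy at ωB97M-V/def2-TZVP//B3LYP-D3(BJ)/def2-SVP in the gas phase.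

Back to the barrier, for the third question. I set each single point against the geometry's own level, in the same order. With B3LYP-D3(BJ)/def2-SVP as the reference, M06-2X/6-31G(d)//B3LYP-D3(BJ)/def2-SVP gives a barrier, counted from the reactant at its lowest located minimum, that is 6.5 kcal/mol higher, in electronic energy in the gas phase. Then the other single point. With B3LYP-D3(BJ)/def2-SVP as the reference, ωB97M-V/def2-TZVP//B3LYP-D3(BJ)/def2-SVP gives a barrier, counted from the reactant at its lowest located minimum, that is 5.3 kcal/mol higher, in electronic energy in the gas phase.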